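`c1ccc(-[c:9]2[n:4][n:1][n:3](-c3cccnc3)[n:5]2)cc1`

Notes to self on this one. C9 carries a phenyl group and N3 carries a pyridyl ring. The five-membered ring runs C9, N4, N1, N3, N5 and back to C9, so N5 is the ring atom bonded to both substituted positions. Written out, the step is `c1ccc(-[c:9]2[n:4][n:1][n:3](-c3cccnc3)[n:5]2)cc1>>c1ccc([C:9]#[N+:5][N-:3]c2cccnc2)cc1.[N:4]#[N:1]`.

As drawn, from left to right, this step is a loss of dinitrogen from a 2,5-disubstituted tetrazole to a nitrile imine.

Reading the two sides: C9-N4 and N3-N1 break, and N4 and N1 leave as dinitrogen. C9 and N5 end up triply bonded in the drawing, with the positive formal charge on N5 and the negative one on N3.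

What to anticipate from the drawing alone? The forecaster reasoned that the transition state had to give up the ring's aromatic stabilization before the triple bond of the departing dinitrogen was complete. It thought that conjugation of both aryl groups with the forming dipole would reduce that cost somewhat. The electron-withdrawing pyridyl ring was expected to help a bit extra with the anionic character on N3. For the overall energy, the forecaster pictured an aromatic ring traded for dinitrogen plus a nitrile imine conjugated with two aryl rings. It expected the step to be uphill, since the loss of the ring and of two ring bonds should outweigh the new triple bonds.

Now the energies, starting with the convention. Unless something else is named, an energy here is an electronic energy at ωB97M-V/def2-TZVP on geometries from B3LYP-D3(BJ)/def2-SVP in the gas phase, and a barrier is counted from the reactant at its lowest located minimum.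

The climb to the saddle point comes out as a 45.9 kcal/mol barrier in electronic energy above the reactant at its lowest located minimum at ωB97M-V/def2-TZVP//B3LYP-D3(BJ)/def2-SVP in the gas phase. On the height of that saddle point, the blind forecast of 41.0 kcal/mol for the barrier in electronic energy above the reactant at its lowest located minimum at ωB97M-V/def2-TZVP//B3LYP-D3(BJ)/def2-SVP in the gas phase came out 4.9 kcal/mol too low.

That bare electronic figure is only the first rung, so on to the other kinds of energy. Next comes a 42.2 kcal/mol barrier in electronic energy with zero-point energy above the reactant at its lowest located minimum at ωB97M-V/def2-TZVP//B3LYP-D3(BJ)/def2-SVP in the gas phase. Then stands a 42.9 kcal/mol barrier in enthalpy above the reactant at its lowest located minimum at ωB97M-V/def2-TZVP//B3LYP-D3(BJ)/def2-SVP in the gas phase.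

The free energy of activation is the free-energy difference between the saddle point and the reactant, the quantity that enters the rate expression of transition state theory.

The harmonic treatment gives a 41.1 kcal/mol barrier in free energy (harmonic, 1 atm) above the reactant at its lowest located minimum at ωB97M-V/def2-TZVP//B3LYP-D3(BJ)/def2-SVP in the gas phase. Grimme's handling of the low modes brings a 41.5 kcal/mol barrier in free energy (low modes after Grimme, 1 atm) above the reactant at its lowest located minimum at ωB97M-V/def2-TZVP//B3LYP-D3(BJ)/def2-SVP in the gas phase. Switching the standard state, the harmonic route has a 41.1 kcal/mol barrier in free energy (harmonic, 1 M) above the reactant at its lowest located minimum at ωB97M-V/def2-TZVP//B3LYP-D3(BJ)/def2-SVP in the gas phase. The Grimme route there has a 41.5 kcal/mol barrier in free energy (low modes after Grimme, 1 M) above the reactant at its lowest located minimum at ωB97M-V/def2-TZVP//B3LYP-D3(BJ)/def2-SVP in the gas phase.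

Last, where the step leads. The path ends with a reaction energy of 19.6 kcal/mol in electronic energy between the minima at the two ends of the path at ωB97M-V/def2-TZVP//B3LYP-D3(BJ)/def2-SVP in the gas phase. The geometry method itself gives a reaction energy of 16.8 kcal/mol in electronic energy between the minima at the two ends of the path at B3LYP-D3(BJ)/def2-SVP in the gas phase. The separated products come with a reaction energy of 21.4 kcal/mol in electronic energy between the separate, relaxed molecules of the two sides at ωB97M-V/def2-TZVP//B3LYP-D3(BJ)/def2-SVP in the gas phase. The blind forecast of 14.0 kcal/mol for the reaction energy in electronic energy between the separate, relaxed molecules of the two sides at ωB97M-V/def2-TZVP//B3LYP-D3(BJ)/def2-SVP in the gas phase came out 7.4 kcal/mol too low.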